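Bonds made and broken in `N#Cc1ccc([C:8]2=[C:6](Cl)[CH2:3][O:4][C:7](=O)[CH2:2]2)cc1>>N#Cc1ccc([C:8]([C:6](Cl)=[CH2:3])=[CH2:2])cc1.O=[C:7]=[O:4]`: C2-C7 and C3-O4 break, and no bond forms between atoms that start unbonded. The step drawn here, read from left to right, is a retro-hetero-Diels-Alder loss of carbon dioxide from a 3,6-dihydro-2-pyranone to a diene. Notes on the reactant, `N#Cc1ccc([C:8]2=[C:6](Cl)[CH2:3][O:4][C:7](=O)[CH2:2]2)cc1`: it has one six-membered lactone ring, running C8, C6, C3, O4, C7, C2 and back to C8, with O4 as its one ring oxygen. C8-C6 is the ring's double bond. C8 carries a phenyl ring with a cyano group para to the point of attachment, and C6 carries chlorine. C3 and C2 are the two methylene carbons of the ring: C3 is bonded to O4, and C2 is bonded to C7. C7 is the carbonyl carbon, with its second oxygen outside the ring and drawn double. Now the changes, read from the drawing. With C2-C7 broken, C2-C8 rises to a double bond. With C3-O4 broken, C6-C3 rises to a double bond. C8-C6 drops to a single bond, and it becomes the link between those two double bonds in the diene `[CH2:3]=[C:6](Cl)[C:8](=[CH2:2])c1ccc(C#N)cc1`, where C2 and C3 are the methylene ends. O4-C7 rises to a double bond, and C7 departs with its two oxygens as carbon dioxide, `O=C=O`. Barriers are told in electronic energy, at B3LYP-D3(BJ)/def2-SVP; barriers are heights above the reactant at its lowest located minimum; the geometries are those optimised in the gas phase, and a solvent model enters by single-point energies on them. This step's barrier is 41.4 kcal/mol in a conductor-like polarizable continuum model of acetonitrile and 41.9 kcal/mol in the SMD (solvation model based on density) continuum model of acetonitrile, a shift of +0.5 kcal/mol with the change of model. Across the 493 steps counted in this class, the shifts centre on a median of +0.7 kcal/mol, with eight of ten inside +0.3 kcal/mol to +1.1 kcal/mol; this step is one of the counted; it lies within that span. When a further step of the class is taken up, the estimate of the barrier in the SMD model of acetonitrile is the value in the conductor-like model of acetonitrile plus 0.7 kcal/mol; the margin that goes with the estimate is 0.4 kcal/mol, the span's greatest distance from the median; no error of a continuum model is in that margin, only the spread of the shift; the margin of this class is larger than half of its median shift (0.4 kcal/mol against 0.7 kcal/mol): in eight of ten counted steps the barrier shifts the same way, by +0.3 kcal/mol at one end and +1.1 kcal/mol at the other. Worked through for this step, 41.4 kcal/mol plus 0.7 kcal/mol equals 42.1 kcal/mol, beside 41.9 kcal/mol computed in the SMD model of acetonitrile, so that 0.2 kcal/mol lies between the two, inside the margin; without the 0.7 kcal/mol of the rule the gap is 0.5 kcal/mol.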